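`O=[C:3]([CH:6]=[N+:7]=[N-:2])[CH2:9]C1OCCO1>>[N:2]#[N:7].O=[C:3]=[CH:6][CH2:9]C1OCCO1`

`O=[C:3]([CH:6]=[N+:7]=[N-:2])[CH2:9]c1ncco1>>[N:2]#[N:7].O=[C:3]=[CH:6][CH2:9]c1ncco1`

Taken from left to right as drawn, the one reaction is a Wolff rearrangement and so is the other.

One group separates the two structures: C9 bears a 1,3-dioxolan-2-yl group in the 1,3-dioxolan-2-yl member and an oxazol-2-yl group in the oxazol-2-yl member. Each group is a five-membered ring, joined through the ring carbon that lies between its two heteroatoms. These are two oxygens in the 1,3-dioxolan-2-yl group, and one oxygen and one nitrogen in the oxazol-2-yl group, whose ring also has two double bonds. On the left-hand side of each member's reaction stands one molecule, a diazo ketone: the carbonyl carbon C3 is bonded to C9 and to C6, and C6 carries the diazo unit of N7 and N2. The right-hand side holds two molecules: dinitrogen, made up of N2 and N7, and a ketene, with C3 doubly bonded to oxygen and to C6. The right-hand side has one new bond, C9-C6. Two bonds are gone, C9-C3 and C6-N7. C3-C6 rises to a double bond, and N7-N2, drawn double on the left-hand side, is drawn triple on the right-hand side. The changed group sits on C9 on both sides, and C9 is itself an atom whose bonds change: its partner is C3 on the left-hand side and C6 on the right-hand side.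

Two reaction energies within 1.0 kcal/mol of each other are too close to call; otherwise the more negative one is named as the lower; one definition serves both members: right-hand side less left-hand side, taken between the separate, relaxed molecules of the two sides; the same structures, those optimised in the gas phase, are used in both media; what is compared throughout is the electronic reaction energy at B3LYP-D3(BJ)/def2-SVP.

The 1,3-dioxolan-2-yl member's reaction energy in the gas phase amounts to -23.7 kcal/mol, the oxazol-2-yl member's to -20.3 kcal/mol; the difference comes to 3.4 kcal/mol, and the lower value belongs to the 1,3-dioxolan-2-yl member.

The 1,3-dioxolan-2-yl member has a reaction energy of -22.1 kcal/mol in a conductor-like polarizable continuum model of toluene, the oxazol-2-yl member one of -19.7 kcal/mol, so that the 1,3-dioxolan-2-yl member lies 2.4 kcal/mol lower.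

On paper, the oxazol-2-yl member's reaction forwards and the 1,3-dioxolan-2-yl member's backwards add up to an exchange, whose energy is the oxazol-2-yl member's reaction energy less the 1,3-dioxolan-2-yl member's.

The 1,3-dioxolan-2-yl member's reaction energy shifts by +1.6 kcal/mol between the gas phase and the conductor-like model of toluene; the oxazol-2-yl member's shifts by +0.6 kcal/mol; that takes the difference from +3.4 kcal/mol to +2.4 kcal/mol: a change of 1.0 kcal/mol.

For 135 pairs from 108 reactions of the class, this change of medium shifts a reaction energy by 1.4 kcal/mol and the difference within a pair by 0.3 kcal/mol, median sizes; in eight pairs out of ten the difference changes by at most 0.6 kcal/mol; a lower member is named in the gas phase in 63 pairs; in the conductor-like model of toluene that member stays lower in 58, gives way in none, and the call is too close in 5; this pair was itself counted.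

Looking ahead to the next pair of this class, the difference in the gas phase serves as the estimate in the conductor-like model of toluene, to within 0.6 kcal/mol eight times out of ten; of the 63 ranked pairs the ranking survives in 58; for a single reaction energy the median shift is 1.4 kcal/mol, two times the difference's 0.3 kcal/mol or more; what is measured is the change of medium, not the error of the continuum model.

For this pair the rule is off by 1.0 kcal/mol, a miss outside the 0.6 kcal/mol that covers eight pairs in ten; in the gas phase as in the conductor-like model of toluene, the lower reaction energy belongs to the 1,3-dioxolan-2-yl member.

How often such an estimate holds was counted on some computed cases of the class; for further cases it may hold less often.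

The gas-phase reaction energies are better taken from ωB97M-V/def2-TZVP, which on the same geometries gives -35.3 kcal/mol for the 1,3-dioxolan-2-yl member and -32.2 kcal/mol for the oxazol-2-yl member.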